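The reaction as drawn is `C=[C:8]([CH:7]=O)[C:4](=O)[NH:3]O>>C=[C:8]=[C:4]=O.O=[CH:7][NH:3]O`. The bonds that change in this step: a carbon-nitrogen bond forms, a carbon-carbon bond breaks, a carbon-nitrogen bond breaks and a carbon-carbon single bond becomes a double bond; the members of its class, steps that start from one molecule, drawn from two public data sets and recomputed here, share this pattern. Membership goes by the changing bonds and by which of them share an atom, not by what else the molecule bears; the largest member has 10 non-hydrogen atoms.

N3-C7 forms, C8-C7 breaks, N3-C4 breaks, and C4-C8 rises to a double bond. The one starting molecule is a hydroxamic acid. C4 is its carbonyl carbon, double-bonded to its oxygen and single-bonded to N3. N3 bears one hydrogen and a hydroxyl group. C4 is joined by a single bond to C8, an alkene carbon whose double bond runs to a terminal methylene group. C8 also bears C7, the carbon of an aldehyde group, with its own hydrogen and carbonyl oxygen. N3 and C7 have no bond between them as drawn; the link between them runs through C4 and C8. At the saddle point the reacting atoms N3, C4, C8 and C7 form a ring of four atoms. Two molecules leave the step. In one, the new N3-C7 bond puts the formyl group on the nitrogen. In the other, a ketene, C8 stands in a chain of cumulated double bonds, with the methylene carbon on one side and C4 on the other, and C4 bears its oxygen at the end of the chain.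

Gas phase, electronic energies, barriers from the minimum at the reactant end of the path; the geometries come from B3LYP-D3(BJ)/def2-SVP. -0.3 kcal/mol: by so much this step's barrier moves from B3LYP/def2-SVP, 66.3 kcal/mol, to B3LYP-D3(BJ)/def2-SVP, 66.0 kcal/mol. Its class, 419 steps computed alike, has a median of -0.5 kcal/mol for that change, with eight of ten from -1.5 kcal/mol to +0.1 kcal/mol: this step lies inside that span. -0.5 kcal/mol: so small is the class's median move between B3LYP/def2-SVP and B3LYP-D3(BJ)/def2-SVP; for a next step of this class computed alike the allowance is what matters, 1.0 kcal/mol around the barrier at B3LYP/def2-SVP with the median added; eight of ten or more of the counted steps lay inside. Left as it stands, this step's 66.3 kcal/mol at B3LYP/def2-SVP lies 0.3 kcal/mol from its barrier at B3LYP-D3(BJ)/def2-SVP; with the median added the sum reads 65.8 kcal/mol and misses by 0.2 kcal/mol: within the allowance. This step is one of the 419 steps counted.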